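How high is the barrier of `N1(C[CH:1]=[CH2:9])CCC=C(CCC(=O)NO)C1=O.c1c(ccc(c1)F)[C:5]#[N+:4][O-:3]>>O=C(NO)CCC1C(=O)N(CCC=1)C[C@@H:1]1[O:3][N:4]=[C:5](c2ccc(F)cc2)[CH2:9]1`, and how long are the forming bonds C9-C5 and C1-O3 in the transition state?

The forecaster reasoned that the nitrile oxide would add across the terminal allyl double bond. The forecaster was given the structures, the bonds that change, the method and the questions, and no number. It judged that alkene to be unactivated because a methylene group would insulate it from the amide nitrogen. The forecaster thought that the para-fluorine should have only a small effect on the nitrile oxide. C9-C5 was expected to run ahead of C1-O3. The forecaster argued that the unsubstituted terminus C9 should bond to C5 at the front of the event. It thought that the substituted carbon C1 would bond to O3 later, since the oxygen terminus should need less overlap at this stage. The forecaster expected both distances to be long at the transition state because a strongly exothermic reaction should have an early one. The forecaster reasoned that its estimate of the barrier should begin with the energy that such additions to simple alkenes need. It assumed that the two partners would gain some stabilisation on pairing up before reaction, and that part of it would be lost when the nitrile oxide had to move over the allyl group. The forecaster concluded that this loss should raise the barrier somewhat.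

In kind, the step is a cycloaddition of a nitrile oxide to a terminal alkene.

Both energies and geometries come from the neural network potential OrbMol v2. The potential imitates ωB97M-V with def2-TZVPD. A small network trained on like steps at the potential's target DFT level corrected both geometries and energies.

The zero is the complex of both partners, in gas-phase electronic energy.

Bond orders (Wiberg) and charges were taken from GFN2-xTB.

For the height of the step, the calculation returns an 18.6 kcal/mol barrier, and the blind forecast of 15.0 kcal/mol for the barrier ended up 3.6 kcal/mol too low. The energy balance of the step is a reaction energy of -43.8 kcal/mol between the minima at either end. Only one starting conformer and arrangement of the partners was followed.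

Now the structures. The drawn product carries a new five-membered ring, with the fluorophenyl group on the ring carbon that is doubly bonded to nitrogen. C9-C5 and C1-O3 are the new bonds of that ring. On the alkene side, the saddle point has a C9-C1 bond order of 1.67 in the transition state. On the nitrile oxide side, the same structure shows a C5-N4 bond order of 2.07 beside an N4-O3 bond order of 1.36. The new bonds carry a C9-C5 bond order of 0.28 and a C1-O3 bond order of 0.21.

The optimised product has C9-C5 of length 1.51 Å at the product end and C1-O3 at 1.44 Å at the path's end.

The optimised saddle point shows C9-C5 of length 2.14 Å at the saddle point, and the forecast of 2.25 Å for C9-C5 was 0.11 Å too long. The carbon-oxygen contact in that structure gives C1-O3 at 2.25 Å at the saddle, and the forecast of 2.40 Å for C1-O3 proved 0.15 Å too long.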